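Two bonds have to be made in `O=[C:6]=[C:7](F)F.CC[C:4]#[C:9]C(=O)C(F)(F)F>>CC[C:4]1=[C:9](C(=O)C(F)(F)F)[C:7](F)(F)[C:6]1=O`: C7-C9 and C6-C4. Nothing has to break outright. C7-C6 drops to a single bond, and C4-C9 is drawn triple in `CC[C:4]#[C:9]C(=O)C(F)(F)F` and double in `CC[C:4]1=[C:9](C(=O)C(F)(F)F)[C:7](F)(F)[C:6]1=O`. In `O=[C:6]=[C:7](F)F`, C6 is the central carbon, double-bonded to oxygen as well as to C7, and C7 carries both fluorine atoms. In the alkyne, C4 carries the ethyl group, and C9 carries a ketone carbonyl that ends in a trifluoromethyl group. The new bonds link C6 to C4 and C7 to C9, so a ring closes. The ring of the drawn product has four carbon atoms. Each partner gives two adjacent atoms to it. The oxygen stays on C6, the two fluorine atoms stay on C7, and the ethyl and ketone groups stay on C4 and C9.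

As drawn, from left to right, this step is a [2+2] cycloaddition of a ketene with an alkyne to a cyclobutenone.

Two forming bonds mean two sets of numbers to follow along the path, a length and a bond order for each. Bond orders are Wiberg bond orders in the IAO basis. For the energies, unless something else is named, an energy here is an electronic energy at B3LYP-D3(BJ)/def2-SVP in the gas phase and a barrier is counted from the complex of the two partners.

Where does the transition state lie? The transition state lies at 12% of the stretch of the path in which the bonds change. How high does the path climb to reach it? The calculation puts the climb at a barrier of 10.2 kcal/mol at B3LYP-D3(BJ)/def2-SVP in the gas phase, in electronic energy, above the complex of the two partners. Beside it stands a barrier of 13.6 kcal/mol at ωB97M-V/def2-TZVP//B3LYP-D3(BJ)/def2-SVP in the gas phase, in electronic energy, above the complex of the two partners.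

Where do C6-C4 and C7-C9 stand at that point? 12% into the stretch of the path in which the bonds change, the electronic energy at B3LYP-D3(BJ)/def2-SVP in the gas phase stands at 10.2 kcal/mol above the complex of the two partners; C7-C9 is 2.75 Å long (bond order 0.07), C6-C4 is 2.03 Å long (0.30). Which of the two new bonds has come further at the transition state? C6-C4 is further along than C7-C9 at the transition state. And how does the transition state rate on the scale of bond order, taking both forming bonds at once? At the transition state the two forming bonds stand, on average, at 18% of their change in bond order; under 40% counts as early and over 60% as late, so it is early; the per cent of the stretch measures something else, the place on the way.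

Do C6-C4 and C7-C9 change together or one after the other? Along the path C6-C4 changes before C7-C9. The path runs in two stages through a single transition state, with no minimum between them. How far along the stretch does each of the two bonds get through its change? C6-C4 has made half of its change by 17% of the stretch of the path in which the bonds change, and C7-C9 has made half of its change by 73% of that stretch.

The bond to look at next is C7-C9, the one that closes the ring. 99% into the stretch of the path in which the bonds change, the electronic energy at B3LYP-D3(BJ)/def2-SVP in the gas phase stands at 34.6 kcal/mol below the complex of the two partners; C7-C9 is 1.62 Å long (bond order 0.88), C6-C4 is 1.50 Å long (0.97). The point at 99% of that stretch is not the path's end: its energy stands 31.1 kcal/mol above the minimum at the product end of the path. The calculation gives a -65.7 kcal/mol reaction energy at B3LYP-D3(BJ)/def2-SVP in the gas phase, in electronic energy, between the minima at the two ends of the path.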